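In the diene `[CH2:6]=[CH:3][C:9](=[CH2:2])F` the fluorine sits on C9, an inner carbon, and the two methylene ends are C2 and C6. In the partner `CO/[CH:7]=[CH:5]/C=O` the double bond C5-C7 carries a methoxy group on C7 and a formyl group on C5.

Which bonds must change? Written with its labels the step is `F[C:9]([CH:3]=[CH2:6])=[CH2:2].CO/[CH:7]=[CH:5]/C=O>>CO[C@@H:7]1[CH2:2][C:9](F)=[CH:3][CH2:6][C@H:5]1C=O`. C6-C5 forms and C2-C7 forms, so a six-membered carbon ring closes. C3-C9 rises to a double bond and keeps the fluorine, while C2-C9, C3-C6 and C5-C7 drop to single bonds. The reacting atoms make a ring of six at the saddle point, which is endo and has the formyl group s-cis to the C5-C7 double bond.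

How high would one place the climb from the structures alone? The forecaster reasoned that the methoxy group feeds electrons toward the formyl group and so should dull the alkene's appetite for the diene. It thought that the fluorine pushes and pulls at once and should do little for the diene. The forecaster concluded that the climb should exceed that of an unsubstituted diene with a plain enal.

What would the reaction energy be? The forecaster expected a strong release from trading two pi bonds for two sigma bonds. It reasoned that the lost conjugation of methoxy group, alkene and formyl group would take some of it back.

An energy needs its convention: what follows is electronic energy at ωB97M-V/def2-TZVP on geometries from B3LYP-D3(BJ)/def2-SVP in the gas phase wherever nothing else is named, with each barrier counted from the separated molecules. With that settled, the saddle point stands as a 24.0 kcal/mol barrier in electronic energy above the separated molecules at ωB97M-V/def2-TZVP//B3LYP-D3(BJ)/def2-SVP in the gas phase. On this height, the blind forecast of 22.0 kcal/mol for the barrier in electronic energy above the separated molecules at ωB97M-V/def2-TZVP//B3LYP-D3(BJ)/def2-SVP in the gas phase lies 2.0 kcal/mol under the calculated value and counts as a hit.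

The product side comes out as a -38.4 kcal/mol reaction energy in electronic energy between the separate, relaxed molecules of the two sides at ωB97M-V/def2-TZVP//B3LYP-D3(BJ)/def2-SVP in the gas phase. The blind forecast of -36.0 kcal/mol for the reaction energy in electronic energy between the separate, relaxed molecules of the two sides at ωB97M-V/def2-TZVP//B3LYP-D3(BJ)/def2-SVP in the gas phase lies 2.4 kcal/mol over the calculated value.

From where else can the count begin? The two partners form a complex, and from it the same saddle point is a 22.0 kcal/mol barrier in electronic energy above the complex of the two partners at ωB97M-V/def2-TZVP//B3LYP-D3(BJ)/def2-SVP in the gas phase.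

What do other levels make of the same geometries? Side by side, keeping the structures of the saddle point and of the minima on both sides as B3LYP-D3(BJ)/def2-SVP gave them, the barrier in electronic energy above the separated molecules in the gas phase is 17.3 kcal/mol at B3LYP-D3(BJ)/def2-SVP, 26.8 kcal/mol at B3LYP/6-31G(d), 21.9 kcal/mol at B3LYP-D3(BJ)/def2-TZVP and 24.0 kcal/mol at ωB97M-V/def2-TZVP. For one of these changes, in electronic energy in the gas phase, the change from B3LYP-D3(BJ)/def2-SVP to B3LYP-D3(BJ)/def2-TZVP//B3LYP-D3(BJ)/def2-SVP raises the barrier, counted from the separated molecules, by 4.6 kcal/mol. For the other, in electronic energy in the gas phase, the change from B3LYP-D3(BJ)/def2-SVP to B3LYP/6-31G(d)//B3LYP-D3(BJ)/def2-SVP raises the barrier, counted from the separated molecules, by 9.5 kcal/mol.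

What does a surrounding medium do? With acetonitrile, going from the gas phase to the SMD (solvation model based on density) continuum model of acetonitrile at B3LYP-D3(BJ)/def2-SVP, in electronic energy, moves the barrier, counted from the separated molecules, by 0.3 kcal/mol, which counts as about the same. With toluene, going from the gas phase to the SMD (solvation model based on density) continuum model of toluene at B3LYP-D3(BJ)/def2-SVP, in electronic energy, moves the barrier, counted from the separated molecules, by 0.4 kcal/mol, which counts as about the same.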